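Notes to self on one nitrone pair, starting from the drawing. The cyclopropyl member reacts as `C1CC1[N+:2](=[CH2:5])[O-:6].CO/[CH:7]=[CH:3]/C#N>>CO[C@@H:7]1[O:6][N:2](C2CC2)[CH2:5][C@H:3]1C#N`. The alkene `CO/[CH:7]=[CH:3]/C#N` carries a methoxy group on C7 and a cyano group on C3. In the nitrone `[CH2:5]=[N+:2]([O-:6])C1CC1`, N2 stands between the methylene end C5 and the oxygen O6, and it holds the cyclopropyl group. The other member is `[CH2:5]=[N+:2]([O-:6])CC(=O)OC`, with a (methoxycarbonyl)methyl group in the same place. So the change sits on N2, next to two atoms that gain a bond, while N2 itself forms no new bond. C5-C3 and O6-C7 form in the same step, C5-N2 and C3-C7 each drop to a single bond, and the product has a five-membered ring.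

The forecaster reasoned that the nitrone would act as the donor toward the cyano-bearing alkene, so whatever enriched it should lower the barrier. The ester one carbon away from N2 should drain electron density from the nitrone and raise the barrier. The cyclopropyl group on N2 should act as a mild donor and lower it. The forecaster concluded that the cyclopropyl member would have the lower barrier and put a figure on the gap.

What follows is electronic energy at ωB97M-V/def2-TZVP on geometries from B3LYP-D3(BJ)/def2-SVP in the gas phase, with each barrier counted from the separated molecules, wherever nothing else is named. The members are compared by their exo transition states, and the endo ones are left out. On the ordering of the two: the blind forecast that the cyclopropyl member would have the lower barrier does not hold: the barrier in electronic energy above the separated molecules at ωB97M-V/def2-TZVP//B3LYP-D3(BJ)/def2-SVP in the gas phase for the cyclopropyl member, 11.2 kcal/mol, is higher than that for the (methoxycarbonyl)methyl member, 6.0 kcal/mol. The blind forecast of 1.5 kcal/mol for the gap by which the cyclopropyl member would lie below the other, both barriers taken in electronic energy above the separated molecules at ωB97M-V/def2-TZVP//B3LYP-D3(BJ)/def2-SVP in the gas phase, came out 6.7 kcal/mol too large. Member against member, the barrier in electronic energy above the separated molecules at ωB97M-V/def2-TZVP//B3LYP-D3(BJ)/def2-SVP in the gas phase of the (methoxycarbonyl)methyl member lies 5.2 kcal/mol below that of the cyclopropyl member.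

Now the saddle points, where the things to check are how far each new bond has come and what charge sits on C5, O6, C3 and C7. The bond orders are of Wiberg's kind, in the IAO basis and the charges are IAO charges, at B3LYP-D3(BJ)/def2-SVP. Taking the two new bonds in the cyclopropyl member, at the transition state of the cyclopropyl member, O6-C7 and C5-C3 are about equally far along. Across the pair, the two members are about the same in the share of its change in bond order that C5-C3 has made, the share of its change in bond order that O6-C7 has made, the charge on C5, the charge on O6, the charge on C3 and the charge on C7, all at the transition state.

Next, where the step ends: the reaction energy in electronic energy between the separate, relaxed molecules of the two sides at ωB97M-V/def2-TZVP//B3LYP-D3(BJ)/def2-SVP in the gas phase for the (methoxycarbonyl)methyl member, -38.7 kcal/mol, is lower than that for the cyclopropyl member, -35.8 kcal/mol. One more look at the two barriers: the barrier in electronic energy above the separated molecules at B3LYP-D3(BJ)/def2-SVP in the gas phase for the cyclopropyl member, 6.6 kcal/mol, is higher than that for the (methoxycarbonyl)methyl member, 0.2 kcal/mol.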